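The starting compound `N[C:5](C1C[CH2:4]1)=[O:6]` is a primary amide whose carbonyl carbon C5 carries an amino group, the oxygen O6 and a cyclopropyl ring. C5 is attached to one ring carbon, and C4 is a neighbouring ring carbon, a methylene position that holds the hydrogen H4. The drawn product `N[C+:5]([C@@H]1C[CH-:4]1)[OH:6]` keeps the three-membered ring and the amino group. The former H4 now stands on O6, C4 bears a formal negative charge and C5 a formal positive charge.

Three changes can be read off these two drawings. O6-H4 forms. C4-H4 breaks. C5-O6 drops to a single bond. The whole event is the shift of one hydrogen from a ring carbon to the carbonyl oxygen, and the reacting atoms at the transition state close a ring of five atoms: H4, C4, the ring carbon attached to C5, C5 itself and O6.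

What remains open is the following. Where along the path does the transition state lie? How are the two bonds to H4 divided there? How high is the barrier? What does the product end of the path look like in energy and geometry?

Two conventions are needed for what comes next. Throughout, by bond order is meant the Wiberg bond order in the IAO basis, by charge the IAO charge. In addition, energies are given in electronic energy at B3LYP-D3(BJ)/def2-SVP in the gas phase, unless something else is named, and a barrier is counted from the minimum at the reactant end of the path.

On the general form of the path the calculation gives that the path has a single stage. The place to look is then the point at which H4 stands between its two partners, with the distances from H4 to O6 and to C4 as the quantities of interest. According to the calculation, at 33% of the stretch of the path in which the bonds change the electronic energy at B3LYP-D3(BJ)/def2-SVP in the gas phase is 95.9 kcal/mol above the minimum at the reactant end of the path, with O6-H4 at 1.22 Å (bond order 0.47), C4-H4 at 1.55 Å (0.41). This point is the saddle point itself: the transition state lies at 33% of the stretch of the path in which the bonds change. As a classification, judged by how far the bond changes have come, the transition state is central.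

For the height of the path the calculation gives a 95.9 kcal/mol barrier in electronic energy above the minimum at the reactant end of the path at B3LYP-D3(BJ)/def2-SVP in the gas phase. A single-point evaluation on the same geometries gives a 96.7 kcal/mol barrier in electronic energy above the minimum at the reactant end of the path at ωB97M-V/def2-TZVP//B3LYP-D3(BJ)/def2-SVP in the gas phase.

Beyond the saddle point the matter of interest is the charge-separated structure drawn as the product. What to inspect there is the hydroxyl bond on O6, the remaining contact between H4 and the carbanionic centre, and the energy at which the path arrives. Close to the product end, the calculation finds that at 98% of the stretch of the path in which the bonds change the electronic energy at B3LYP-D3(BJ)/def2-SVP in the gas phase is 85.3 kcal/mol above the minimum at the reactant end of the path, with O6-H4 at 0.99 Å (bond order 0.79), C4-H4 at 2.27 Å (0.05).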